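The bonds at stake stand on our board in `Cl[C:7]#[N+:5][N-:8]c1ccccc1.CCS(=O)(=O)[C:9]#[N:6]>>CCS(=O)(=O)[c:9]1[n:8](-c2ccccc2)[n:5][c:7](Cl)[n:6]1`: C7-N6 forms, and N8-C9 forms. C7-N5 and N6-C9 are drawn triple on the left and lie in the ring on the right. The product carries a five-membered ring, with the phenyl group on N8 and the sulfonyl group on C9.

Now we make one change. The chloro member has chlorine on C7. Its partner in the pair, the hydrogen member, starts from `[CH:7]#[N+:5][N-:8]c1ccccc1` and has hydrogen on C7. The other reactant, `CCS(=O)(=O)[C:9]#[N:6]`, stands unchanged in both members. The varied group sits directly on an atom that gains a bond: C7 is the carbon that picks up N6.

We write our questions down. What does this one group do to the barrier? Does it touch C7-N6 alone, or does N8-C9 feel it too? What happens to the charge on C7, and where does the step end?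

Here the level is ωB97M-V/def2-TZVP//B3LYP-D3(BJ)/def2-SVP in the gas phase, energies are told in electronic energy and a barrier is measured from the separated molecules, save where something else is named. Setting the two side by side, from the hydrogen member to the chloro member the barrier in electronic energy above the separated molecules at ωB97M-V/def2-TZVP//B3LYP-D3(BJ)/def2-SVP in the gas phase goes down by 1.3 kcal/mol, from 2.3 kcal/mol to 1.0 kcal/mol.

Now we look at each transition state in turn. Bond orders are Wiberg bond orders in the IAO basis and charges are IAO charges, at B3LYP-D3(BJ)/def2-SVP. The carbon carrying the change is our place to begin, and we take C7-N6 and then hold N8-C9 up against it. In the calculation, N8-C9 and C7-N6 are about equally far along at the transition state of the hydrogen member. Moving to chlorine on C7, at the transition state of the chloro member, N8-C9 and C7-N6 are about equally far along. Across the pair, the two members are about the same in the share of its change in bond order that C7-N6 has made, the share of its change in bond order that N8-C9 has made, the charge on N8, the charge on N6 and the charge on C9, all at the transition state. As for the place on the path, the transition state is early in both members.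

Our attention goes back to the atom that carries the group. On that carbon, the charge on C7 at the transition state of the hydrogen member, -0.07 e, is more negative than that at the transition state of the chloro member, -0.02 e.

Where does the step end? Each member closes its ring, and the reaction energy in electronic energy between the separate, relaxed molecules of the two sides at ωB97M-V/def2-TZVP//B3LYP-D3(BJ)/def2-SVP in the gas phase for the hydrogen member, -90.8 kcal/mol, is higher than that for the chloro member, -95.8 kcal/mol.

We write one last pair of barriers on the board beside the earlier pair: the barrier in electronic energy above the separated molecules at B3LYP-D3(BJ)/def2-SVP in the gas phase for the hydrogen member, -3.8 kcal/mol, is higher than that for the chloro member, -5.6 kcal/mol.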